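`CC[S@:9](=O)[O:5][CH2:1][C:4]#[C:2]c1ccc(OC)cc1>>CC[S:9](=O)(=[O:5])[C:2](c1ccc(OC)cc1)=[C:4]=[CH2:1]`

`CC[S@:9](=O)[O:5][CH2:1][C:4]#[C:2]c1c(F)c(F)c(F)c(F)c1F>>CC[S:9](=O)(=[O:5])[C:2](c1c(F)c(F)c(F)c(F)c1F)=[C:4]=[CH2:1]`

The pair shown is made of two reactions of a single class: from left to right as drawn, a [2,3] rearrangement of a propargyl sulfinate to an allenyl sulfone each time.

One group is swapped between the two reactions, the aryl ring on C2: the 4-methoxyphenyl member carries a 4-methoxyphenyl ring there, the pentafluorophenyl member a pentafluorophenyl ring. On the left-hand side of each stands a propargyl sulfinate. Its sulfur, S9, holds an ethyl group, a terminal oxygen and O5, and O5 is tied to the methylene carbon C1. C1 is joined to C4, and C4 to C2 by a triple bond, with the ring at the other end of the alkyne from C1. On the right-hand side of each stands an allenyl sulfone: S9 carries two oxygens and sits directly on C2, and the three carbons C2, C4 and C1 make up an allene with C1 as its methylene end. The same bonds change in both members. C2-S9 is a new bond, and C1-O5 is lost. C4-C1 is a single bond on the left and a double bond on the right; C2-C4 is triple on the left and double on the right; O5-S9 is single on the left and double on the right. The swapped ring is attached to C2 on both sides, so it sits on an atom whose bonds change. Its substituents stand further off: the methoxy group on the ring carbon opposite the one attached to C2, the five fluorines on all the other ring carbons.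

Both reaction energies are defined alike: the difference between the reactant and the product, each at its lowest located minimum, with the left-hand side subtracted; which member has the lower, that is the more negative, reaction energy is said only for differences above 1.0 kcal/mol; reactants and products keep the structures optimised at B3LYP-D3(BJ)/def2-SVP, at whichever level their energy is computed; the reaction energies compared are electronic ones, for the gas phase.

For the reaction energy at B3LYP-D3(BJ)/def2-SVP the calculation returns 0.9 kcal/mol for the 4-methoxyphenyl member and 3.5 kcal/mol for the pentafluorophenyl member: the 4-methoxyphenyl member is lower in reaction energy by 2.6 kcal/mol.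

At ωB97M-V/def2-TZVP the 4-methoxyphenyl member shows a reaction energy of -11.2 kcal/mol, the pentafluorophenyl member one of -10.6 kcal/mol; with a difference of 0.6 kcal/mol no lower member is named.

Subtracting the 4-methoxyphenyl member's reaction energy from the pentafluorophenyl member's gives the energy of a formal exchange: the pentafluorophenyl member's reaction forwards, the 4-methoxyphenyl member's backwards.

The step from B3LYP-D3(BJ)/def2-SVP to ωB97M-V/def2-TZVP changes the reaction energy of the 4-methoxyphenyl member by -12.1 kcal/mol and that of the pentafluorophenyl member by -14.1 kcal/mol; with its sign, the difference is +2.6 kcal/mol before and +0.6 kcal/mol after the change, 2.0 kcal/mol apart.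

For this class the count runs over 39 pairs, which draw on 33 reactions: a reaction energy shifts by 12.5 kcal/mol in the median, a difference by 0.4 kcal/mol (sizes only); eight in ten differences change by 1.3 kcal/mol at most; a lower member is named at B3LYP-D3(BJ)/def2-SVP in 13 pairs; at ωB97M-V/def2-TZVP that member stays lower in 8, gives way in none, and the call is too close in 5; this pair is part of that count.

For one more pair from the class, take the difference at ωB97M-V/def2-TZVP to be its value at B3LYP-D3(BJ)/def2-SVP: within 1.3 kcal/mol of that value eight times out of ten; the lower member stays the lower in 8 of 13 pairs that can be ranked; single reaction energies are shifted at least twice as much, 12.5 kcal/mol against 0.4 kcal/mol in the median; whether either level is right in itself, these counts do not say.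

Carried over unchanged, this pair's difference would be off by 2.0 kcal/mol, outside the 1.3 kcal/mol allowed; and a ranking is possible at B3LYP-D3(BJ)/def2-SVP (the 4-methoxyphenyl member lower) but not at ωB97M-V/def2-TZVP.

How often such an estimate holds was counted on some computed cases of the class; for further cases it may hold less often.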